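Start with the bonds in `CC(C)(C)O[C:7](=[CH2:1])[CH-:3][N+:6]#[C:9]C>>CC(C)(C)O[C:7]1=[CH:3][N:6]=[C:9](C)[CH2:1]1`: C9-C1 has to form, and the drawing shows nothing that breaks. Look at the two atoms involved. C1 is the methylene end of the vinyl group on C7, and C9 is the carbon that carries the methyl group and the triple bond to N6. C3 bears the formal negative charge and N6 the formal positive one. What else changes? C7-C1 drops to a single bond, N6-C9 drops to a double bond and C3-C7 rises to a double bond. The tert-butoxy group stays on C7 throughout. The product as drawn carries a five-membered ring. As drawn, from left to right, this step is a 1,5-electrocyclisation of a C-vinyl nitrile ylide.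

So what is open? How high is the saddle point above the reactant? Does that number stay put when the method changes? Does it stay put when a solvent surrounds the molecule? And where does the step end up in energy?

Before you take any number, fix the convention: the level is ωB97M-V/def2-TZVP//B3LYP-D3(BJ)/def2-SVP in the gas phase and the energies are given in electronic energy, unless something else is named; a barrier is counted from the reactant at its lowest located minimum. How high, then? The calculation gives a 12.1 kcal/mol barrier in electronic energy above the reactant at its lowest located minimum at ωB97M-V/def2-TZVP//B3LYP-D3(BJ)/def2-SVP in the gas phase.

Now you can set that number beside its neighbours. Keeping the structures of the saddle point and of the minima on both sides as B3LYP-D3(BJ)/def2-SVP gave them, the barrier in electronic energy above the reactant at its lowest located minimum in the gas phase is 14.5 kcal/mol at B3LYP-D3(BJ)/def2-SVP, 13.6 kcal/mol at B3LYP-D3(BJ)/def2-TZVP, 12.4 kcal/mol at PBE0-D3(BJ)/def2-TZVP, 13.5 kcal/mol at ωB97X-D/def2-TZVP and 12.1 kcal/mol at ωB97M-V/def2-TZVP. And how far does each move away from the starting method carry you? Going from B3LYP-D3(BJ)/def2-SVP to B3LYP-D3(BJ)/def2-TZVP//B3LYP-D3(BJ)/def2-SVP, in electronic energy in the gas phase, moves the barrier, counted from the reactant at its lowest located minimum, by 0.9 kcal/mol, which counts as about the same. Try another functional, and going from B3LYP-D3(BJ)/def2-SVP to PBE0-D3(BJ)/def2-TZVP//B3LYP-D3(BJ)/def2-SVP, in electronic energy in the gas phase, lowers the barrier, counted from the reactant at its lowest located minimum, by 2.1 kcal/mol. Try a further one, and going from B3LYP-D3(BJ)/def2-SVP to ωB97X-D/def2-TZVP//B3LYP-D3(BJ)/def2-SVP, in electronic energy in the gas phase, moves the barrier, counted from the reactant at its lowest located minimum, by 1.0 kcal/mol, which counts as about the same.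

What about the surroundings? You have two solvents here, each with two continuum models. Begin with the one solvent: going from the gas phase to a conductor-like polarizable continuum model of acetonitrile at B3LYP-D3(BJ)/def2-SVP, in electronic energy, lowers the barrier, counted from the reactant at its lowest located minimum, by 1.1 kcal/mol. With its other model, going from the gas phase to the SMD (solvation model based on density) continuum model of acetonitrile at B3LYP-D3(BJ)/def2-SVP, in electronic energy, lowers the barrier, counted from the reactant at its lowest located minimum, by 1.4 kcal/mol. Now the second solvent: going from the gas phase to a conductor-like polarizable continuum model of toluene at B3LYP-D3(BJ)/def2-SVP, in electronic energy, moves the barrier, counted from the reactant at its lowest located minimum, by 0.5 kcal/mol, which counts as about the same. And with its other model, going from the gas phase to the SMD (solvation model based on density) continuum model of toluene at B3LYP-D3(BJ)/def2-SVP, in electronic energy, moves the barrier, counted from the reactant at its lowest located minimum, by 0.4 kcal/mol, which counts as about the same.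

Where does all this lead you?

The path shows a -39.9 kcal/mol reaction energy in electronic energy between the minima at the two ends of the path at B3LYP-D3(BJ)/def2-SVP in the gas phase. The step has a -48.1 kcal/mol reaction energy in electronic energy between the minima at the two ends of the path at ωB97M-V/def2-TZVP//B3LYP-D3(BJ)/def2-SVP in the gas phase.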